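Bonds to make and break in `C[C:3](C)=[CH2:10].N#Cc1cccc([C:2](=[O:5])[O:1][OH:7])c1>>C[C:3]1(C)[CH2:10][O:7]1.N#Cc1cccc([C:2]([OH:5])=[O:1])c1`: C10-O7, C3-O7 and H7-O5 are new on the product side, and O7-H7 and O7-O1 are gone. The step drawn here, read from left to right, is an epoxidation of an alkene by a peracid (the Prilezhaev reaction). The left side starts with `[CH2:10]=[C:3](C)C`, isobutene, whose double bond joins C3 and C10. C3 bears two methyl groups, and C10 is a methylene end with two hydrogens. Its partner `N#Cc1cccc([C:2](=[O:5])[O:1][OH:7])c1` is the peracid, a benzene ring with a cyano group meta to the peroxy acid group. In that group O5 is the carbonyl oxygen, O1 the inner peroxide oxygen, and O7 the outer one, which carries H7. The right side holds `C[C:3]1(C)[CH2:10][O:7]1`, the epoxide of isobutene, a three-membered ring of two carbons and one oxygen, and `N#Cc1cccc([C:2](=[O:1])[OH:5])c1`, a cyanobenzoic acid. O7 is the ring oxygen of the epoxide, the one heavy atom that crosses from the peracid to the alkene. C10-C3 drops to a single bond. O5 is the hydroxyl oxygen of the acid, and C2-O5 drops to a single bond. O1 is its carbonyl oxygen, and O1-C2 rises to a double bond. In this class two molecules become two others; a reaction energy here is the product side's energy less the reactant side's, taken between the separate, relaxed molecules of the two sides; a single level serves throughout, B3LYP-D3(BJ)/def2-SVP in the gas phase, for geometries and harmonic frequencies too. The electronic reaction energy of this step, -50.8 kcal/mol, becomes -49.2 kcal/mol with zero-point energy: the correction amounts to +1.6 kcal/mol. The correction is a change in zero-point energy, the energy that every vibration keeps even at absolute zero: the product side's less the reactant side's. Class aside, over 2,071 computed steps in which two molecules become two others, none larger than 23 non-hydrogen atoms, the median of the corrections is +1.2 kcal/mol and four in five fall between -0.2 kcal/mol and +1.8 kcal/mol; where no class is known, add 1.2 kcal/mol to the electronic reaction energy and keep a margin of 1.4 kcal/mol. A step run backwards has the opposite correction, though, so that estimate holds only for steps like those counted. Among 503 counted steps of this class the median correction is +1.4 kcal/mol; +1.0 kcal/mol to +1.7 kcal/mol holds four in five; the step told here stands inside that range. Knowing the class sharpens the estimate: add 1.4 kcal/mol to the electronic reaction energy of a further step to reach the one with zero-point energy, margin 0.4 kcal/mol, that range's farthest reach from its median; the margins told here describe the correction's spread, not the reaction energy's accuracy. This step by the coarser rule: -49.6 kcal/mol, against -49.2 kcal/mol from the calculation, a gap of 0.4 kcal/mol, inside that rule's margin of 1.4 kcal/mol. By the class's median, -50.8 kcal/mol plus 1.4 kcal/mol, the estimate for this step is -49.4 kcal/mol: a gap of 0.2 kcal/mol to the computed -49.2 kcal/mol, inside the class's margin of 0.4 kcal/mol; of the two the class's rule lands nearer.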